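The reaction as drawn is `COC(=O)[C@@H]1[C@H](c2ccco2)[C@H:5]2[C:7](=O)[O:6][C@@H:4]1[CH:1]=[CH:9]2>>O=[C:7]=[O:6].COC(=O)[C@@H]1[C@H](c2ccco2)[CH:5]=[CH:9][CH:1]=[CH:4]1`. The step drawn here, read from left to right, is a retro-Diels-Alder loss of carbon dioxide from the bicyclic adduct of a 2-pyrone and an alkene.

Two bonds break, C5-C7 and C4-O6, and no new bond forms between atoms that are unbonded in the reactant. C4 and C5 are the two bridgeheads of the reactant, each carrying one hydrogen, and three bridges of two atoms each span them. One bridge is the lactone link: C7 is a carbonyl carbon bonded to C5, and O6 is the ring oxygen between C7 and C4. A second bridge consists of the alkene carbons C1 and C9, with C1 bonded to C4 and C9 bonded to C5. The third consists of two unlabelled saturated carbons. The one bonded to C4 bears the methyl ester group, and the one bonded to C5 bears a furan ring, attached through the furan carbon next to its oxygen. Taken in pairs, the bridges close three six-membered rings, two of which contain the lactone link. In the carbon dioxide, O6-C7 rises to a double bond, and the carbonyl oxygen on C7 supplies the other carbon-oxygen double bond. In the carbocycle, C5-C9 rises to a double bond, C1-C4 rises to a double bond, and C9-C1 drops to a single bond. The organic product is a six-membered carbocycle whose conjugated diene runs through C5, C9, C1 and C4.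

As its zero a barrier has the reactant at its lowest located minimum; the structures are the gas-phase ones throughout, and a solvent model is laid on them in single-point calculations; barriers are told in electronic energy, at B3LYP-D3(BJ)/def2-SVP. This step has a barrier of 31.2 kcal/mol in a conductor-like polarizable continuum model of acetonitrile and one of 31.3 kcal/mol in the SMD (solvation model based on density) continuum model of acetonitrile, and the shift is +0.1 kcal/mol. Looking at all 400 counted steps of this class, the same change of model shifts the barrier by +0.3 kcal/mol in the median, and by +0.1 kcal/mol to +0.4 kcal/mol in eight of ten; this step, itself counted, lies at the lower edge of that span. When a further step of the class is taken up, add 0.3 kcal/mol to its barrier in the conductor-like model of acetonitrile to estimate the one in the SMD model of acetonitrile; the margin that goes with the estimate is 0.2 kcal/mol, the span's greatest distance from the median; what the margin covers is the shift's spread among the counted steps, not a model's error; more than half of the median shift is margin here (0.2 kcal/mol of 0.3 kcal/mol): the direction carries to a further step, the size much less so. Carried out on this step, the rule gives 31.2 kcal/mol plus 0.3 kcal/mol, that is 31.5 kcal/mol; the barrier computed in the SMD model of acetonitrile is 31.3 kcal/mol, and that leaves 0.2 kcal/mol, inside the margin; with nothing added the gap would be 0.1 kcal/mol: on this step the rule does worse than leaving the barrier as it is.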